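`F/[CH:6]=[CH:8]/[CH:7]=[CH2:9].O=C[C:1](Cl)=[CH2:5]`

A chlorine and a formyl group sit on C1 of the smaller partner, and its neighbour C5 is a methylene end. On the other partner a fluorine sits on C6, and the far end, C9, is a methylene end. The step as drawn is `F/[CH:6]=[CH:8]/[CH:7]=[CH2:9].O=C[C:1](Cl)=[CH2:5]>>O=C[C@@:1]1(Cl)[CH2:9][CH:7]=[CH:8][C@@H:6](F)[CH2:5]1`. The step drawn here, read from left to right, is a Diels-Alder reaction. Two bonds form, C9-C1 and C6-C5, and a six-membered ring closes. C7-C8 rises to a double bond, while C9-C7, C8-C6 and C1-C5 each drop to a single bond. The path in question is endo, with the formyl group s-cis to the C1-C5 double bond.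

The forecaster reasoned that the formyl group would lower the empty orbital of the chlorinated partner. One would expect the chlorine on C1 to add a little electron withdrawal and to hinder bond formation at that carbon. The forecaster judged that the fluorine would mildly deactivate its partner. The forecaster concluded that these two atoms would raise the barrier slightly. The forecaster also reasoned that turning two pi bonds into two sigma bonds should make the step strongly exothermic.

How high is the saddle point? Unless something else is named, barriers are counted from the separated molecules and given in electronic energy, in the gas phase, at ωB97M-V/def2-TZVP//B3LYP-D3(BJ)/def2-SVP. The calculation arrives at a barrier that comes to 16.2 kcal/mol in electronic energy above the separated molecules at ωB97M-V/def2-TZVP//B3LYP-D3(BJ)/def2-SVP in the gas phase. The blind forecast of 17.0 kcal/mol for the barrier in electronic energy above the separated molecules at ωB97M-V/def2-TZVP//B3LYP-D3(BJ)/def2-SVP in the gas phase was 0.8 kcal/mol too high, which counts as a hit.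

Next on the ladder of energies comes a barrier that comes to 17.9 kcal/mol in electronic energy with zero-point energy above the separated molecules at ωB97M-V/def2-TZVP//B3LYP-D3(BJ)/def2-SVP in the gas phase. Enthalpy gives a barrier that comes to 17.1 kcal/mol in enthalpy above the separated molecules at ωB97M-V/def2-TZVP//B3LYP-D3(BJ)/def2-SVP in the gas phase. The free-energy count opens with a barrier that comes to 30.9 kcal/mol in free energy (harmonic, 1 atm) above the separated molecules at ωB97M-V/def2-TZVP//B3LYP-D3(BJ)/def2-SVP in the gas phase. Treating the low modes after Grimme brings a barrier that comes to 31.4 kcal/mol in free energy (low modes after Grimme, 1 atm) above the separated molecules at ωB97M-V/def2-TZVP//B3LYP-D3(BJ)/def2-SVP in the gas phase. A standard state fixes the concentration or pressure to which a free energy refers, and for dissolved molecules that reference is a fixed molar concentration. The harmonic count on that footing gives a barrier that comes to 29.0 kcal/mol in free energy (harmonic, 1 M) above the separated molecules at ωB97M-V/def2-TZVP//B3LYP-D3(BJ)/def2-SVP in the gas phase. With the low modes after Grimme, the same footing brings a barrier that comes to 29.5 kcal/mol in free energy (low modes after Grimme, 1 M) above the separated molecules at ωB97M-V/def2-TZVP//B3LYP-D3(BJ)/def2-SVP in the gas phase.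

The count can also start at the complex of the two partners, the minimum at the reactant end of the path. From that minimum the calculation obtains a barrier that comes to 18.3 kcal/mol in electronic energy above the complex of the two partners at ωB97M-V/def2-TZVP//B3LYP-D3(BJ)/def2-SVP in the gas phase. Its free-energy counterpart is a barrier that comes to 21.0 kcal/mol in free energy (low modes after Grimme, 1 M) above the complex of the two partners at ωB97M-V/def2-TZVP//B3LYP-D3(BJ)/def2-SVP in the gas phase. Counted from the complex of the two partners the barrier in electronic energy at B3LYP-D3(BJ)/def2-SVP in the gas phase is 3.8 kcal/mol higher than counted from the separated molecules. One caution: in a basis of this size each partner borrows the other's basis functions once the two are close, which lowers the complex and the transition state by a few kcal/mol against the separated molecules (basis-set superposition).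

What remains is where the step leads. The path ends with a -37.8 kcal/mol reaction energy in electronic energy between the minima at the two ends of the path at B3LYP-D3(BJ)/def2-SVP in the gas phase. The step has a -41.8 kcal/mol reaction energy in electronic energy between the minima at the two ends of the path at ωB97M-V/def2-TZVP//B3LYP-D3(BJ)/def2-SVP in the gas phase. It also has a -48.9 kcal/mol reaction energy in electronic energy between the separate, relaxed molecules of the two sides at ωB97M-V/def2-TZVP//B3LYP-D3(BJ)/def2-SVP in the gas phase. The blind forecast of -38.0 kcal/mol for the reaction energy in electronic energy between the separate, relaxed molecules of the two sides at ωB97M-V/def2-TZVP//B3LYP-D3(BJ)/def2-SVP in the gas phase was 10.9 kcal/mol too high.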